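Which bonds have to be made and broken in `C/[C:5]([N:9]=[N+:2]=[N-:6])=[N:3]\c1cccc(C#N)c1>>C[c:5]1[n:9][n:2][n:6][n:3]1-c1cccc(C#N)c1`? The step drawn here, read from left to right, is an azide-tetrazole ring closure. You need one new bond, N3-N6, and you break none. Where do its two ends sit in the reactant? N3 is the imine nitrogen: it is doubly bonded to C5 and carries the benzene ring, which has a cyano group meta to N3. N6 is the terminal nitrogen of the azide chain N9, N2, N6, and it bears the formal negative charge, with the formal positive charge on N2. C5 holds that chain through N9 and also carries a methyl group. What changes beside the new bond? Write the product with alternating bonds, and N3-C5 and N9-N2 drop to single bonds and C5-N9 rises to a double bond. The product is a neutral tetrazole with no formal charges, and its five-membered ring runs C5, N9, N2, N6, N3: four nitrogens and one carbon. A solvent model enters by single points alone, on the geometries optimised in the gas phase; barriers are heights above the reactant at its lowest located minimum; one level serves throughout, B3LYP-D3(BJ)/def2-SVP, and the energies are electronic. The barrier of this step is 14.9 kcal/mol in the gas phase, 14.3 kcal/mol in a conductor-like polarizable continuum model of acetonitrile; that makes a shift of -0.6 kcal/mol. Among the steps counted for the class, 414 in all, the shift of the barrier has -1.2 kcal/mol as its median and -1.8 kcal/mol to -0.5 kcal/mol as the span of eight in ten; this step is one of the counted; it lies within that span. Should a further step of the class come up, take 1.2 kcal/mol off the value in the gas phase, and the result estimates that step's barrier in the conductor-like model of acetonitrile, plus or minus 0.7 kcal/mol (so far does the span reach from its median); the margin takes up the spread of the shift: how near a continuum model comes to a real solvent is another matter; with 0.7 kcal/mol of margin on 1.2 kcal/mol, eight cases of ten share the sign of the shift, while its size runs from -1.8 kcal/mol to -0.5 kcal/mol. Carried out on this step, the rule gives 14.9 kcal/mol less 1.2 kcal/mol, that is 13.7 kcal/mol, while the conductor-like model of acetonitrile gives 14.3 kcal/mol; the gap, 0.6 kcal/mol, lies inside the margin; with nothing taken off the gap would be the same, 0.6 kcal/mol.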